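Exam question: for the step `COC(=O)C[N:3](C)C.C[CH:2](C)[Br:9]>>COC(=O)C[N+:3](C)(C)[CH:2](C)C.[Br-:9]`, trace the path from the reactant end to the product end, and state where the transition state lies and how high the barrier stands.

The step drawn here, read from left to right, is a Menshutkin reaction (an amine with an alkyl halide).

Answer. The reactant end holds two molecules, `COC(=O)C[N:3](C)C` and `C[CH:2](C)[Br:9]`. In the first, N3 is a neutral nitrogen with three carbon neighbours: two methyl groups and a methylene carbon, and that methylene carbon is joined to the carbonyl carbon of a methyl ester group. In the second, C2 bears two methyl groups, one hydrogen and Br9. Both molecules are neutral as drawn. On the right of the arrow stand `COC(=O)C[N+:3](C)(C)[CH:2](C)C` and `[Br-:9]`. There N3 has four carbon neighbours and a formal positive charge, C2 keeps its two methyl groups and its hydrogen, and Br9 stands alone as a bromide anion with a formal negative charge.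

Comparing the two sides atom by atom, two bonds change: N3-C2 forms and C2-Br9 breaks. Every other bond of the drawn structures, the ester group included, stands unchanged on both sides. Both changes meet at C2: on the left of the arrow it is bonded to Br9, on the right to N3.

To put numbers on this path, two conventions are needed. What follows is electronic energy at B3LYP-D3(BJ)/ma-def2-SVP (with p functions on hydrogen) in a conductor-like polarizable continuum model of acetonitrile wherever nothing else is named, with each barrier counted from the complex of the two partners; the geometries were optimised in that medium too. Bond orders are Wiberg bond orders in the IAO basis.

The atoms to watch are N3, C2 and Br9: 1% into the stretch of the path in which the bonds change, the electronic energy at B3LYP-D3(BJ)/ma-def2-SVP (with p functions on hydrogen) in a conductor-like polarizable continuum model of acetonitrile stands at 3.2 kcal/mol above the complex of the two partners; N3-C2 is 2.94 Å long (bond order 0.02), C2-Br9 is 2.18 Å long (0.82).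

Where does the transition state lie? The transition state lies at 43% of the stretch of the path in which the bonds change. Judged by how far the bond changes have come, the transition state is central.

What do N3-C2 and C2-Br9 look like at that point? 43% into the stretch of the path in which the bonds change, the electronic energy at B3LYP-D3(BJ)/ma-def2-SVP (with p functions on hydrogen) in a conductor-like polarizable continuum model of acetonitrile stands at 11.3 kcal/mol above the complex of the two partners; N3-C2 is 2.48 Å long (bond order 0.22), C2-Br9 is 2.65 Å long (0.38).

How high is that transition state? The climb comes out as a barrier of 11.3 kcal/mol in electronic energy above the complex of the two partners at B3LYP-D3(BJ)/ma-def2-SVP (with p functions on hydrogen) in a conductor-like polarizable continuum model of acetonitrile. Next to it stands a barrier of 17.2 kcal/mol in electronic energy above the complex of the two partners at ωB97M-V/def2-TZVP//B3LYP-D3(BJ)/ma-def2-SVP (with p functions on hydrogen) in a conductor-like polarizable continuum model of acetonitrile.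

The path runs in two stages through a single transition state, with no minimum between them.

Now look again at N3-C2 and C2-Br9: 76% into the stretch of the path in which the bonds change, the electronic energy at B3LYP-D3(BJ)/ma-def2-SVP (with p functions on hydrogen) in a conductor-like polarizable continuum model of acetonitrile stands at 3.5 kcal/mol above the complex of the two partners; N3-C2 is 2.04 Å long (bond order 0.58), C2-Br9 is 2.99 Å long (0.07).

The point at 76% of that stretch is not the path's end: its energy stands 24.0 kcal/mol above the minimum at the product end of the path. The step has a reaction energy in electronic energy between the minima at the two ends of the path at B3LYP-D3(BJ)/ma-def2-SVP (with p functions on hydrogen) in a conductor-like polarizable continuum model of acetonitrile that comes to -20.5 kcal/mol.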